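On the drawing, `C/[CH:9]=[CH:8]/[CH:1]=[CH2:7].C/[N:6]=[CH:5]/C1CC1>>C[C@H:9]1[CH:8]=[CH:1][CH2:7][N:6](C)[C@H:5]1C1CC1`, the bonds to make are C9-C5 and C7-N6. No bond comes apart entirely: in the drawn product C5-N6 drops to a single bond, C9-C8 and C1-C7 each drop to a single bond, and C8-C1 rises to a double bond. The diene `[CH2:7]=[CH:1]/[CH:8]=[CH:9]/C` carries a methyl group on C9 and ends in a methylene at C7. The other molecule, `C/[N:6]=[CH:5]/C1CC1`, has the cyclopropyl group on C5 and a methyl group on N6. Reading round the product `C[C@H:9]1[CH:8]=[CH:1][CH2:7][N:6](C)[C@H:5]1C1CC1`, the atoms C9, C8, C1, C7, N6 and C5 make a ring of six atoms, and the methyl and cyclopropyl groups stand on the neighbouring carbons C9 and C5. The step drawn here, read from left to right, is a hetero-Diels-Alder reaction of a diene with a heterodienophile.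

The saddle point and the minima on both sides were optimised at B3LYP-D3(BJ)/def2-SVP, and every other level here is a single point on those geometries. At that saddle point the reacting atoms form a ring of six atoms, and the shape is endo, with cyclopropyl as the reference group. A synthetic chemist reading this wants plain answers. How high is the barrier to this saddle point? How far apart do the levels put it? And what reaction energy comes with each level?

Energies are given in electronic energy at B3LYP-D3(BJ)/def2-SVP in the gas phase and a barrier is counted from the separated molecules, unless something else is named. I take the shifts ahead of any barrier, with the geometry's own level as the base. Begin with the level that keeps the functional and changes the basis set: from B3LYP-D3(BJ)/def2-SVP to B3LYP-D3(BJ)/def2-TZVP//B3LYP-D3(BJ)/def2-SVP the barrier, counted from the separated molecules, rises by 4.3 kcal/mol; both barriers are in electronic energy in the gas phase. Next comes a level that changes both names: from B3LYP-D3(BJ)/def2-SVP to M06-2X/6-31G(d)//B3LYP-D3(BJ)/def2-SVP the barrier, counted from the separated molecules, rises by 1.6 kcal/mol; both barriers are in electronic energy in the gas phase. The remaining two levels share one functional, and the first of them keeps the basis set of the geometry: from B3LYP-D3(BJ)/def2-SVP to PBE0-D3(BJ)/def2-SVP//B3LYP-D3(BJ)/def2-SVP the barrier, counted from the separated molecules, falls by 2.1 kcal/mol; both barriers are in electronic energy in the gas phase. The second of them pairs that functional with the other basis set: from B3LYP-D3(BJ)/def2-SVP to PBE0-D3(BJ)/def2-TZVP//B3LYP-D3(BJ)/def2-SVP the barrier, counted from the separated molecules, moves by 0.9 kcal/mol: the two values count as about the same; both barriers are in electronic energy in the gas phase.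

Now the barriers themselves, in the same order. The calculation starts from a barrier of 22.3 kcal/mol in electronic energy above the separated molecules at B3LYP-D3(BJ)/def2-SVP in the gas phase. Next in line stands a barrier of 26.6 kcal/mol in electronic energy above the separated molecules at B3LYP-D3(BJ)/def2-TZVP//B3LYP-D3(BJ)/def2-SVP in the gas phase. Then comes a barrier of 23.9 kcal/mol in electronic energy above the separated molecules at M06-2X/6-31G(d)//B3LYP-D3(BJ)/def2-SVP in the gas phase. After that I note a barrier of 20.2 kcal/mol in electronic energy above the separated molecules at PBE0-D3(BJ)/def2-SVP//B3LYP-D3(BJ)/def2-SVP in the gas phase. The list of barriers closes with a barrier of 23.2 kcal/mol in electronic energy above the separated molecules at PBE0-D3(BJ)/def2-TZVP//B3LYP-D3(BJ)/def2-SVP in the gas phase.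

The finished ring has its own set of figures, taken in the same order of levels. The geometry's own level gives a reaction energy that comes to -28.8 kcal/mol in electronic energy between the separate, relaxed molecules of the two sides at B3LYP-D3(BJ)/def2-SVP in the gas phase. Beside it I put a reaction energy that comes to -21.0 kcal/mol in electronic energy between the separate, relaxed molecules of the two sides at B3LYP-D3(BJ)/def2-TZVP//B3LYP-D3(BJ)/def2-SVP in the gas phase. Then comes a reaction energy that comes to -34.5 kcal/mol in electronic energy between the separate, relaxed molecules of the two sides at M06-2X/6-31G(d)//B3LYP-D3(BJ)/def2-SVP in the gas phase. The next line in my notes is a reaction energy that comes to -38.2 kcal/mol in electronic energy between the separate, relaxed molecules of the two sides at PBE0-D3(BJ)/def2-SVP//B3LYP-D3(BJ)/def2-SVP in the gas phase. The closing figure is a reaction energy that comes to -32.1 kcal/mol in electronic energy between the separate, relaxed molecules of the two sides at PBE0-D3(BJ)/def2-TZVP//B3LYP-D3(BJ)/def2-SVP in the gas phase.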